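We start with two molecules on the board and a fork between them. The ring molecule is `O=C1CC[N+:9](=[CH2:7])[N-:5]1`, with five ring atoms. N9 bears the positive charge and a double bond to the methylene carbon C7, and N5, its neighbour in the ring, bears the negative charge next to the carbonyl group. The alkene is `COC(=O)O[CH:8]=[CH2:2]`, with the methoxycarbonyloxy group on C8 and a methylene end at C2.

Both new bonds run from C7 and N5 to the two alkene carbons, and the pairing can go either way. One pairing joins C7 to C8 and N5 to C2: `O=C1CC[N+:9](=[CH2:7])[N-:5]1.COC(=O)O[CH:8]=[CH2:2]>>COC(=O)O[C@H:8]1[CH2:7][N:9]2CCC(=O)[N:5]2[CH2:2]1`. Here C7-C8 forms, N5-C2 forms, and the substituted carbon C8 ends up bonded to carbon on both sides within the new ring. The other pairing joins C7 to C2 and N5 to C8: `O=C1CC[N+:9](=[CH2:7])[N-:5]1.COC(=O)O[CH:8]=[CH2:2]>>COC(=O)O[C@@H:8]1[N:5]2C(=O)CC[N:9]2[CH2:7][CH2:2]1`. Here C7-C2 forms, N5-C8 forms, and C8 ends up bonded to N5, the nitrogen that also carries the carbonyl group. In both pairings C7-N9 drops to a single bond, and so does C2-C8. N5 and N9 stay bonded to each other, so each product has two rings sharing that bond.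

Each pairing then comes in two shapes of transition state, endo and exo, named for the methoxycarbonyloxy group. That makes four paths, and their names carry both choices: endo substituted carbon at carbon, exo substituted carbon at carbon, exo substituted carbon at nitrogen and endo substituted carbon at nitrogen. At carbon means that C8 is bonded to C7; at nitrogen means that it is bonded to N5.

What do we want to know? How far have the new bonds come at each transition state? How high is each barrier? Do the pairing and the shape separate the four, and what differs between the transition states themselves?

We need one convention before walking the paths: bond orders are Wiberg bond orders in the IAO basis and charges are IAO charges, at B3LYP-D3(BJ)/def2-SVP.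

We take the pairing at carbon in its endo shape, where C7 meets C8. On average the two forming bonds stand at 37% of their change in bond order at the transition state of the endo substituted carbon at carbon path. We need the energy convention as well: what follows is electronic energy at ωB97M-V/def2-TZVP on geometries from B3LYP-D3(BJ)/def2-SVP in the gas phase, with each barrier counted from the separated molecules, wherever nothing else is named. This path has a barrier of 10.1 kcal/mol in electronic energy above the separated molecules at ωB97M-V/def2-TZVP//B3LYP-D3(BJ)/def2-SVP in the gas phase on the endo substituted carbon at carbon path.

Now the exo shape of the same pairing. On average the two forming bonds stand at 38% of their change in bond order at the transition state of the exo substituted carbon at carbon path. Its transition state comes to a barrier of 11.3 kcal/mol in electronic energy above the separated molecules at ωB97M-V/def2-TZVP//B3LYP-D3(BJ)/def2-SVP in the gas phase on the exo substituted carbon at carbon path.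

We cross to the pairing at nitrogen, where C7 meets C2 and N5 meets C8, and take the exo shape. On average the two forming bonds stand at 34% of their change in bond order at the transition state of the exo substituted carbon at nitrogen path. In the calculation this path has a barrier of 11.1 kcal/mol in electronic energy above the separated molecules at ωB97M-V/def2-TZVP//B3LYP-D3(BJ)/def2-SVP in the gas phase on the exo substituted carbon at nitrogen path.

The endo shape of that pairing remains. On average the two forming bonds stand at 37% of their change in bond order at the transition state of the endo substituted carbon at nitrogen path. This path shows a barrier of 9.3 kcal/mol in electronic energy above the separated molecules at ωB97M-V/def2-TZVP//B3LYP-D3(BJ)/def2-SVP in the gas phase on the endo substituted carbon at nitrogen path.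

Now we lay the paths side by side, beginning with the endo pair across the fork. The barrier in electronic energy above the separated molecules at ωB97M-V/def2-TZVP//B3LYP-D3(BJ)/def2-SVP in the gas phase of the endo substituted carbon at nitrogen path and that of the endo substituted carbon at carbon path lie 0.8 kcal/mol apart, which counts as about the same. The endo substituted carbon at nitrogen path and the endo substituted carbon at carbon path lie too close to name a winner. The four paths span a range of 2.0 kcal/mol between the lowest and the highest value of the barrier in electronic energy above the separated molecules at ωB97M-V/def2-TZVP//B3LYP-D3(BJ)/def2-SVP in the gas phase in the series.

What about the shape within each pairing? At carbon, the barrier in electronic energy above the separated molecules at ωB97M-V/def2-TZVP//B3LYP-D3(BJ)/def2-SVP in the gas phase on the endo substituted carbon at carbon path, 10.1 kcal/mol, is lower than that on the exo substituted carbon at carbon path, 11.3 kcal/mol. At nitrogen, from the exo substituted carbon at nitrogen path to the endo substituted carbon at nitrogen path the barrier in electronic energy above the separated molecules at ωB97M-V/def2-TZVP//B3LYP-D3(BJ)/def2-SVP in the gas phase goes down by 1.8 kcal/mol, from 11.1 kcal/mol to 9.3 kcal/mol.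

Now the transition states themselves. How far along is each? The transition state is early in all four paths. How evenly do the two new bonds come in? In rising order of the synchronicity at the transition state: the endo substituted carbon at nitrogen path, 0.73, and the exo substituted carbon at nitrogen path, 0.75, about the same; the endo substituted carbon at carbon path, 0.89, and the exo substituted carbon at carbon path, 0.90, about the same. Next we look at the new bonds of the endo shape at nitrogen: at the transition state of the endo substituted carbon at nitrogen path, C7-C2 is further along than N5-C8. What charge does N5 carry as it bonds? In rising order of the charge on N5 at the transition state: the endo substituted carbon at nitrogen path, -0.32 e, and the exo substituted carbon at nitrogen path, -0.32 e, about the same; the endo substituted carbon at carbon path, -0.28 e, and the exo substituted carbon at carbon path, -0.28 e, about the same.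

Finally, how do the products of the two pairings stand against the starting molecules? In rising order of the reaction energy in electronic energy between the separate, relaxed molecules of the two sides at ωB97M-V/def2-TZVP//B3LYP-D3(BJ)/def2-SVP in the gas phase: the endo substituted carbon at nitrogen path, -47.8 kcal/mol, and the exo substituted carbon at nitrogen path, -47.8 kcal/mol, about the same; the endo substituted carbon at carbon path, -45.5 kcal/mol, and the exo substituted carbon at carbon path, -45.0 kcal/mol, about the same.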